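Methyl groups, a fluorinated aryl ring and a lone hydrogen sit on or next to the reacting atoms of `C/[N:8]=[N+:5](\C)[N-:2]c1ccc(F)cc1.C[C:6]#[CH:9]>>C[N:8]1[N:5](C)[N:2](c2ccc(F)cc2)[CH:9]=[C:6]1C`. The step drawn here, read from left to right, is a 1,3-dipolar cycloaddition of an azimine to an alkyne.

What does the azimine carry? Its chain of three nitrogens runs N8, N5, N2. N8 bears a methyl group and is joined to N5 by a double bond. N5, the middle nitrogen, bears the second methyl group and the formal positive charge. N2 bears the formal negative charge and a phenyl ring with a fluorine para to the nitrogen. The link between N5 and N2 is drawn as a single bond.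

What does the alkyne carry? C6 and C9 share the triple bond. C6 bears a methyl group, and C9 is the terminal carbon with its hydrogen.

Which atoms are joined? The two ends of the nitrogen chain take the two alkyne carbons. N8-C6 forms, so the nitrogen with a methyl group is linked to the carbon with a methyl group. N2-C9 forms, so the nitrogen with the aryl ring is linked to the carbon with the hydrogen. Two bonds form in this step.

What becomes of the bonds already present? N8-N5 drops to a single bond. C6-C9, a triple bond in the alkyne, is a double bond as drawn in the product. N5-N2 is drawn single on both sides.

What is new in the product? It is a neutral ring of three nitrogens and two carbons, and each nitrogen now bears three single bonds.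

Counted from the separated molecules: electronic energies, gas phase, geometries from B3LYP-D3(BJ)/def2-SVP throughout.

From B3LYP-D3(BJ)/def2-SVP to B3LYP-D3(BJ)/def2-TZVP this step's barrier goes from 15.1 kcal/mol to 19.0 kcal/mol: by +3.9 kcal/mol.

Among the 255 steps of its class computed alike the median move is +5.2 kcal/mol; between +3.7 kcal/mol and +6.3 kcal/mol lie eight of ten: this step lies inside that span.

What to allow for on a next step of this class computed alike: 1.5 kcal/mol around the barrier at B3LYP-D3(BJ)/def2-SVP with the class's median added, as in eight of ten or more of these steps.

Held against this step: the sum, 20.3 kcal/mol, lies 1.3 kcal/mol from the barrier at B3LYP-D3(BJ)/def2-TZVP, 19.0 kcal/mol: inside the allowance.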